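I look at the drawing first: `CC(C)(C)[C:3]#[N+:4][N-:2]C.C[CH:8]=[CH2:6]>>CC(C)(C)[C:3]1=[N:4][N:2](C)[CH2:6][C@H:8]1C`. C3 carries a tert-butyl group. N2 carries a methyl group, and N4 sits between N2 and C3. N4 bears the formal plus charge, N2 the formal minus. On the other partner, C8 carries a methyl group and C6 is the methylene end. Two bonds form: C3-C8 and N2-C6. C8-C6 drops to a single bond. C3-N4 is drawn triple on the left and double on the right. The product holds a five-membered ring.

As drawn, from left to right, this step is a 1,3-dipolar cycloaddition of a nitrile imine to an alkene.

Before any number, I take up what the structures were expected to give. The forecaster reasoned that the dipole was a high-energy species. Trading two pi bonds for two sigma bonds and a ring should run downhill. It expected the neighbouring tert-butyl and methyl groups of the product to take back a part of that gain. For the barrier, the forecaster judged the pairing of C3 with C8 and N2 with C6 to be the electronically less matched one. It expected the tert-butyl group to come toward the methyl group at the saddle point. Both effects should raise the barrier over what a plain dipole and a simple alkene would need.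

Now I need an energy. The setting, unless another is named: electronic energy, ωB97M-V/def2-TZVP//B3LYP-D3(BJ)/def2-SVP, the gas phase, with a barrier measured from the separated molecules. Bare electronic energy is my start, and the calculation finds a 7.5 kcal/mol barrier in electronic energy above the separated molecules at ωB97M-V/def2-TZVP//B3LYP-D3(BJ)/def2-SVP in the gas phase. The blind forecast of 14.0 kcal/mol for the barrier in electronic energy above the separated molecules at ωB97M-V/def2-TZVP//B3LYP-D3(BJ)/def2-SVP in the gas phase turned out 6.5 kcal/mol too high.

I keep that saddle point and change the kind of energy. Bringing in zero-point energy, I reach an 8.9 kcal/mol barrier in electronic energy with zero-point energy above the separated molecules at ωB97M-V/def2-TZVP//B3LYP-D3(BJ)/def2-SVP in the gas phase. Enthalpy comes next, with an 8.1 kcal/mol barrier in enthalpy above the separated molecules at ωB97M-V/def2-TZVP//B3LYP-D3(BJ)/def2-SVP in the gas phase. Then I turn to free energy and note a 22.6 kcal/mol barrier in free energy (harmonic, 1 atm) above the separated molecules at ωB97M-V/def2-TZVP//B3LYP-D3(BJ)/def2-SVP in the gas phase. The treatment of low modes comes next and gives a 22.2 kcal/mol barrier in free energy (low modes after Grimme, 1 atm) above the separated molecules at ωB97M-V/def2-TZVP//B3LYP-D3(BJ)/def2-SVP in the gas phase.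

The standard state of a free energy for a dissolved species is a reference concentration, the molar one, where a gas counts from a reference pressure.

On that molar footing I note a 20.7 kcal/mol barrier in free energy (harmonic, 1 M) above the separated molecules at ωB97M-V/def2-TZVP//B3LYP-D3(BJ)/def2-SVP in the gas phase. With the low-mode treatment as well, I arrive at a 20.3 kcal/mol barrier in free energy (low modes after Grimme, 1 M) above the separated molecules at ωB97M-V/def2-TZVP//B3LYP-D3(BJ)/def2-SVP in the gas phase.

Now I hold the geometries and change the method. The barrier in electronic energy above the separated molecules in the gas phase, always with the saddle point and the minima on both sides as optimised at B3LYP-D3(BJ)/def2-SVP, comes to 3.8 kcal/mol at B3LYP-D3(BJ)/def2-SVP, 6.5 kcal/mol at B3LYP-D3(BJ)/def2-TZVP, 5.2 kcal/mol at M06-2X/6-31G(d), 8.5 kcal/mol at ωB97X-D/def2-TZVP and 7.5 kcal/mol at ωB97M-V/def2-TZVP. I go through the shifts one at a time. Going from B3LYP-D3(BJ)/def2-SVP to B3LYP-D3(BJ)/def2-TZVP//B3LYP-D3(BJ)/def2-SVP, in electronic energy in the gas phase, raises the barrier, counted from the separated molecules, by 2.7 kcal/mol. Next, going from B3LYP-D3(BJ)/def2-SVP to M06-2X/6-31G(d)//B3LYP-D3(BJ)/def2-SVP, in electronic energy in the gas phase, raises the barrier, counted from the separated molecules, by 1.4 kcal/mol. Then, going from B3LYP-D3(BJ)/def2-SVP to ωB97X-D/def2-TZVP//B3LYP-D3(BJ)/def2-SVP, in electronic energy in the gas phase, raises the barrier, counted from the separated molecules, by 4.7 kcal/mol.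

Last question: where does the step lead? The path ends at a reaction energy of -64.6 kcal/mol in electronic energy between the minima at the two ends of the path at ωB97M-V/def2-TZVP//B3LYP-D3(BJ)/def2-SVP in the gas phase. I also note a reaction energy of -57.6 kcal/mol in electronic energy between the minima at the two ends of the path at B3LYP-D3(BJ)/def2-SVP in the gas phase. The calculation adds a reaction energy of -69.0 kcal/mol in electronic energy between the separate, relaxed molecules of the two sides at ωB97M-V/def2-TZVP//B3LYP-D3(BJ)/def2-SVP in the gas phase. The blind forecast of -50.0 kcal/mol for the reaction energy in electronic energy between the separate, relaxed molecules of the two sides at ωB97M-V/def2-TZVP//B3LYP-D3(BJ)/def2-SVP in the gas phase turned out 19.0 kcal/mol too high.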